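Which carbon of the triple bond in `C[C:4]#[C:9]CC#N` ends up bonded to the oxygen of `[CH2:1]=[S+:8][O-:5]`?

Let us start by reading the two molecules. In the small one, C1 is a methylene end, joined to S8 by a double bond, and S8 also carries O5. The drawing puts a positive formal charge on S8 and a negative one on O5. In the other molecule, C4 carries a methyl group, C9 carries a cyanomethyl group, and the triple bond joins these two carbons. You can see at once that the two ends of the triple bond are different, and that C1 and O5 are the atoms that must find partners there. How many ways are there to pair them? Two.

Path 1 is drawn as `[CH2:1]=[S+:8][O-:5].C[C:4]#[C:9]CC#N>>C[C:4]1=[C:9](CC#N)[O:5][S:8][CH2:1]1`. Here C1-C4 forms and O5-C9 forms, and you arrive at `CC1=C(CC#N)OSC1`. Path 2 is drawn as `[CH2:1]=[S+:8][O-:5].C[C:4]#[C:9]CC#N>>C[C:4]1=[C:9](CC#N)[CH2:1][S:8][O:5]1`. Now C1-C9 forms and O5-C4 forms, and you arrive at `CC1=C(CC#N)CSO1`.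

Walk around each product ring and count. Path 1 gives C1, S8, O5, C9, C4; path 2 gives C1, S8, O5, C4, C9. Each ring has five atoms, and the two rings differ in which carbon holds the oxygen. In each drawing, C1-S8 drops to a single bond, and the triple bond between C4 and C9 becomes a double bond.

Three questions are open. How far have the new bonds come at each transition state? How high is each barrier? And do the two paths differ at all in what they reach?

At each transition state the reacting atoms form a ring of five atoms. To say how far a bond has come, you need a measure, and here bond orders are Wiberg bond orders in the IAO basis, at B3LYP-D3(BJ)/def2-SVP.

Take path 1 now. C1-C4 stands at 35% of its change in bond order at the transition state of path 1, and O5-C9 stands at 24% of its change in bond order.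

Turn to path 2, with its other pair of bonds. C1-C9 stands at 37% of its change in bond order at the transition state of path 2, and O5-C4 stands at 24% of its change in bond order.

How high are the barriers? For the energies that come now, the level is ωB97M-V/def2-TZVP//B3LYP-D3(BJ)/def2-SVP in the gas phase, the energies are given in electronic energy and a barrier is counted from the separated molecules, unless something else is named. Set the two paths side by side: the barrier in electronic energy above the separated molecules at ωB97M-V/def2-TZVP//B3LYP-D3(BJ)/def2-SVP in the gas phase on path 2, 21.7 kcal/mol, and that on path 1, 21.5 kcal/mol, are about the same. As a gap, the barrier in electronic energy above the separated molecules at ωB97M-V/def2-TZVP//B3LYP-D3(BJ)/def2-SVP in the gas phase of path 1 and that of path 2 lie 0.2 kcal/mol apart, which counts as about the same.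

And the question we opened with? On that, path 1 and path 2 lie too close to name a winner.

What about the transition states themselves? The transition state is early in both paths, and the two paths are about the same in the mean share of their change in bond order that the two forming bonds have made and the synchronicity, all at the transition state.

Now look again at the two products, whose rings differ in the carbon that holds O5. The reaction energy in electronic energy between the separate, relaxed molecules of the two sides at ωB97M-V/def2-TZVP//B3LYP-D3(BJ)/def2-SVP in the gas phase on path 1, -51.4 kcal/mol, is higher than that on path 2, -54.1 kcal/mol.

Finally, how do the two barriers read with the method of the geometries? The barrier in electronic energy above the separated molecules at B3LYP-D3(BJ)/def2-SVP in the gas phase on path 2, 11.3 kcal/mol, and that on path 1, 11.3 kcal/mol, are about the same.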